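`CC[N+:5](=[CH2:1])[O-:2].C[C:8](C)=[CH:7]CC#N`

What happens to the barrier of this nitrone addition when the group on C7 is changed from cyanomethyl to trifluoromethyl?

Let us start with the drawings. The cyanomethyl member is `CC[N+:5](=[CH2:1])[O-:2].C[C:8](C)=[CH:7]CC#N>>CC[N:5]1[CH2:1][C@@H:7](CC#N)[C:8](C)(C)[O:2]1`, and the trifluoromethyl member is `CC[N+:5](=[CH2:1])[O-:2].C[C:8](C)=[CH:7]C(F)(F)F>>CC[N:5]1[CH2:1][C@@H:7](C(F)(F)F)[C:8](C)(C)[O:2]1`. In both, the nitrone has an ethyl group on N5, and its two reacting ends are C1 and O2. On the alkene, C8 carries two methyl groups, and C7 carries one hydrogen and the group that varies. Two bonds form, C1-C7 and O2-C8, and a ring of five atoms closes. C7-C8 and C1-N5 each drop to a single bond. The varied group stands directly on C7, an atom that gains a bond. In the cyanomethyl group, a methylene separates C7 from the cyano group.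

The forecaster reasoned that the pairing would depend mostly on how well the alkene accepts electron density. It expected the trifluoromethyl group to withdraw strongly and to lower the alkene's empty orbital. It thought the methylene of the cyanomethyl member would dilute that effect and leave something close to a plain trialkyl alkene. It concluded that the trifluoromethyl member should have the lower barrier, and it guessed a size for the gap.

Here the level is ωB97M-V/def2-TZVP//B3LYP-D3(BJ)/def2-SVP in the gas phase, energies are told in electronic energy and a barrier is measured from the separated molecules, save where something else is named. The blind forecast that the trifluoromethyl member would have the lower barrier holds: the barrier in electronic energy above the separated molecules at ωB97M-V/def2-TZVP//B3LYP-D3(BJ)/def2-SVP in the gas phase for the cyanomethyl member, 11.2 kcal/mol, is higher than that for the trifluoromethyl member, 8.6 kcal/mol. On the size of the gap, the blind forecast of 2.0 kcal/mol for the gap by which the trifluoromethyl member would lie below the other, both barriers taken in electronic energy above the separated molecules at ωB97M-V/def2-TZVP//B3LYP-D3(BJ)/def2-SVP in the gas phase, came out 0.6 kcal/mol too small, which counts as a hit. Set side by side, the barrier in electronic energy above the separated molecules at ωB97M-V/def2-TZVP//B3LYP-D3(BJ)/def2-SVP in the gas phase of the cyanomethyl member lies 2.6 kcal/mol above that of the trifluoromethyl member.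

Now look at each transition state. The varied group stands on C7. The bond to ask about is then C1-C7, where C1-C7 at the transition state of the cyanomethyl member, 2.15 Å, is shorter than that bond at the transition state of the trifluoromethyl member, 2.19 Å. The partner bond is O2-C8, and there O2-C8 at the transition state of the trifluoromethyl member, 2.08 Å, is shorter than that bond at the transition state of the cyanomethyl member, 2.13 Å.

By bond order is meant the Wiberg bond order in the IAO basis, at B3LYP-D3(BJ)/def2-SVP. C1-C7 and O2-C8 are about equally far along at the transition state of the trifluoromethyl member. Turning to progress, the mean share of their change in bond order that the two forming bonds have made at the transition state of the trifluoromethyl member, 38%, and that at the transition state of the cyanomethyl member, 39%, are about the same, and the transition state is early in both members. As for evenness, the synchronicity at the transition state of the trifluoromethyl member, 0.98, is larger than that at the transition state of the cyanomethyl member, 0.92.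

At the end of the step, the reaction energy in electronic energy between the separate, relaxed molecules of the two sides at ωB97M-V/def2-TZVP//B3LYP-D3(BJ)/def2-SVP in the gas phase for the trifluoromethyl member, -37.5 kcal/mol, and that for the cyanomethyl member, -37.3 kcal/mol, are about the same. A final comparison concerns the barriers themselves: the barrier in electronic energy above the separated molecules at B3LYP-D3(BJ)/def2-SVP in the gas phase for the cyanomethyl member, 5.6 kcal/mol, is higher than that for the trifluoromethyl member, 2.3 kcal/mol.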